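The bonds to make and break are set by the drawing, `N#Cc1cccc([C:3]#[CH:7])c1.C1CO[BH:9]O1>>N#Cc1cccc(/[CH:3]=[CH:7]/[B:9]2OCCO2)c1`: C7-B9 forms, C3-H9 forms, and B9-H9 breaks. The step drawn here, read from left to right, is a hydroboration of an alkyne by a free monomeric borane, boron and hydrogen adding to one side over four centres. On the left, C7 is the end carbon of the alkyne and still carries its own hydrogen, while C3 is joined to the benzene ring, which also bears a cyano group. The boron reagent is a five-membered ring of boron, two oxygens and two carbons. B9 belongs to that ring and holds H9. On the right, B9 is bonded to C7 and the former H9 to C3, and the ring and the cyano group come through untouched.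

As a synthetic chemist I want three things from this. How high is the saddle point between these two ends? From which starting point is that height counted? How much does the answer move with the method used to get the energy?

The setting, unless another is named: electronic energy, ωB97M-V/def2-TZVP//B3LYP-D3(BJ)/def2-SVP, the gas phase, with a barrier measured from the separated molecules. The calculation arrives at a barrier of 35.7 kcal/mol in electronic energy above the separated molecules at ωB97M-V/def2-TZVP//B3LYP-D3(BJ)/def2-SVP in the gas phase.

That count starts from two molecules apart. The two partners can also sit together as a complex, and this minimum at the reactant end of the path is a starting point of its own. The same saddle point carries a barrier of 41.0 kcal/mol in electronic energy above the complex of the two partners at ωB97M-V/def2-TZVP//B3LYP-D3(BJ)/def2-SVP in the gas phase. How far apart do the two starting points lie at the level that made the geometries? Counted from the complex of the two partners the barrier in electronic energy at B3LYP-D3(BJ)/def2-SVP in the gas phase is 7.6 kcal/mol higher than counted from the separated molecules. Keep basis-set superposition in mind: with a double-zeta basis, partners that sit close use each other's basis functions, so the complex and the saddle point both come out a few kcal/mol too low relative to the separated molecules.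

Now leave the structures alone and change only the way the energy is worked out. The barrier in electronic energy above the separated molecules in the gas phase, always with the saddle point and the minima on both sides as optimised at B3LYP-D3(BJ)/def2-SVP, comes to 33.5 kcal/mol at B3LYP-D3(BJ)/def2-SVP, 35.8 kcal/mol at B3LYP-D3(BJ)/6-31G(d), 36.6 kcal/mol at M06-2X/def2-TZVP, 31.0 kcal/mol at PBE0-D3(BJ)/def2-TZVP and 35.7 kcal/mol at ωB97M-V/def2-TZVP. Each of these can be set against the level that made the geometries. Take the change of basis set on its own: going from B3LYP-D3(BJ)/def2-SVP to B3LYP-D3(BJ)/6-31G(d)//B3LYP-D3(BJ)/def2-SVP, in electronic energy in the gas phase, raises the barrier, counted from the separated molecules, by 2.3 kcal/mol. With functional and basis set both changed, going from B3LYP-D3(BJ)/def2-SVP to M06-2X/def2-TZVP//B3LYP-D3(BJ)/def2-SVP, in electronic energy in the gas phase, raises the barrier, counted from the separated molecules, by 3.1 kcal/mol, and going from B3LYP-D3(BJ)/def2-SVP to PBE0-D3(BJ)/def2-TZVP//B3LYP-D3(BJ)/def2-SVP, in electronic energy in the gas phase, lowers the barrier, counted from the separated molecules, by 2.5 kcal/mol.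

Where does the step lead once the saddle point is passed? The right-hand side is the drawn alkene with boron on it, and the energy of that end is the last thing to read. The step ends with a reaction energy that comes to -45.5 kcal/mol in electronic energy between the minima at the two ends of the path at ωB97M-V/def2-TZVP//B3LYP-D3(BJ)/def2-SVP in the gas phase. The step also shows a reaction energy that comes to -47.0 kcal/mol in electronic energy between the minima at the two ends of the path at B3LYP-D3(BJ)/def2-SVP in the gas phase.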